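What can be read off the drawing first? The furan `CO[c:4]1[cH:3][cH:5]o[cH:8]1` carries a methoxy group on C4, and C4 is bonded to C8. C8 and C5 are the two ring carbons joined to the ring oxygen. The aldehyde is `Clc1cccc(C[CH:2]=[O:1])c1` in one member and `FC[CH:2]=[O:1]` in the other. The 3-chlorophenyl member reacts as `CO[c:4]1[cH:3][cH:5]o[cH:8]1.Clc1cccc(C[CH:2]=[O:1])c1>>CO[C:4]1=[CH:3][C@H:5]2O[C@@H:8]1[O:1][C@H:2]2Cc1cccc(Cl)c1`. Two bonds form, C5-C2 and C8-O1, in both members. In the drawn product, C2-O1 drops to a single bond and C3-C4 rises to a double bond.

Where does the one change sit? The carbon next to C2 is no reacting atom itself. It bears a 3-chlorophenyl ring in one member and a fluorine in the other.

What does this change do to the barrier? The forecaster argued that the fluorine would make C2 appreciably more electrophilic and lower the energy of the orbital accepting density from the furan. A chlorine on a distant ring should pull only weakly through the one saturated carbon. The forecaster judged that the aryl ring could gain some contact with the furan in the endo arrangement, but that this would weigh less than the fluorine. The forecaster concluded that the fluoro member would have the lower barrier and also named a size for the gap.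

Unless the sentence names something else, read every energy as electronic energy at ωB97M-V/def2-TZVP on geometries from B3LYP-D3(BJ)/def2-SVP in the gas phase and every barrier as measured from the separated molecules. The blind forecast that the fluoro member would have the lower barrier holds: the barrier in electronic energy above the separated molecules at ωB97M-V/def2-TZVP//B3LYP-D3(BJ)/def2-SVP in the gas phase for the fluoro member, 20.7 kcal/mol, is lower than that for the 3-chlorophenyl member, 22.0 kcal/mol.

How large is the gap? The barrier in electronic energy above the separated molecules at ωB97M-V/def2-TZVP//B3LYP-D3(BJ)/def2-SVP in the gas phase of the 3-chlorophenyl member lies 1.3 kcal/mol above that of the fluoro member. As to its size, the blind forecast of 2.0 kcal/mol for the gap by which the fluoro member would lie below the other, both barriers taken in electronic energy above the separated molecules at ωB97M-V/def2-TZVP//B3LYP-D3(BJ)/def2-SVP in the gas phase, came out 0.7 kcal/mol too large, which counts as a hit.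

A barrier is one number, and a transition state holds several bonds. At each transition state the reacting atoms form a ring of six atoms, endo in both members. The bonds come next, and bond orders are Wiberg bond orders in the IAO basis, at B3LYP-D3(BJ)/def2-SVP.

The change stands beside C2. The bond to ask about next is C5-C2, set against C8-O1. C5-C2 is further along than C8-O1 at the transition state of the 3-chlorophenyl member, and at the transition state of the fluoro member, C5-C2 is further along than C8-O1.

How far have these bonds come in each member, and how evenly? The two members are about the same in the mean share of their change in bond order that the two forming bonds have made, the share of its change in bond order that C5-C2 has made, the share of its change in bond order that C8-O1 has made and the synchronicity, all at the transition state.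

Where on the path does the saddle point stand? The transition state is central in both members.

Where does each step end once both bonds have formed? The reaction energy in electronic energy between the separate, relaxed molecules of the two sides at ωB97M-V/def2-TZVP//B3LYP-D3(BJ)/def2-SVP in the gas phase for the 3-chlorophenyl member, -4.4 kcal/mol, is higher than that for the fluoro member, -6.5 kcal/mol.

A sceptic also asks what the two barriers look like with the method that supplied the geometries. The barrier in electronic energy above the separated molecules at B3LYP-D3(BJ)/def2-SVP in the gas phase for the fluoro member, 18.2 kcal/mol, and that for the 3-chlorophenyl member, 17.4 kcal/mol, are about the same.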